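Here is the step we have on the board today: `CC[CH:7]=[N+:2]=[N-:1].CC[N:6]=[C:4](C)C>>CC[C@@H:7]1[N:2]=[N:1][N:6](CC)[C:4]1(C)C`.

Let us begin with what sits on the reacting atoms. Partner A is `CC[CH:7]=[N+:2]=[N-:1]`, which bears N1, N2 and C7, and partner B is `CC[N:6]=[C:4](C)C`, which bears C4 and N6. We see that C7 carries one ethyl group and one hydrogen. Next to it, N2 carries the formal positive charge, and N1, at the end of the chain, carries the formal negative charge and no substituent. On the other molecule, C4 carries two methyl groups and N6 carries an ethyl group.

The step drawn here, read from left to right, is a 1,3-dipolar cycloaddition of a diazo compound to an imine.

Which bonds have to change? As drawn, C7-C4 forms and N1-N6 forms. In the same step, C7-N2 drops to a single bond and C4-N6 drops to a single bond. The product is a five-membered ring of C7, N2, N1, N6 and C4, and C4 now carries both methyl groups, C7 and N6. That leaves us several open questions. How long are the new bonds at the transition state? How far has each one come? Which partner gives up electrons? How high is the climb, and where does the step end?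

We take the geometry now. At the transition state the reacting atoms form a ring of five atoms. The optimised structure has C7-C4 at 2.11 Å and N1-N6 at 2.18 Å at the transition state. For comparison, we write down C7-C4 at 1.55 Å at the product end of the path and N1-N6 at 1.36 Å.

To judge progress we need bond orders, and the charges are IAO charges and the bond orders are of Wiberg's kind, in the IAO basis, at B3LYP-D3(BJ)/def2-SVP. On the new bonds we find C7-C4 with a bond order of 0.44 at the transition state and N1-N6 with a bond order of 0.33. The bonds of the starting molecules stand at C7-N2 with a bond order of 1.17, C4-N6 with a bond order of 1.47 and N2-N1 with a bond order of 2.32.

Which new bond has come further? C7-C4 has covered 46% of the way to its product bond order, and N1-N6 has covered 28% of the way to its product bond order. At the transition state, N1-N6 is less advanced than C7-C4. Where does that place the saddle point? The two forming bonds have made 37% of their change in bond order on average at the transition state, and this is an early transition state. Along the path the bonds change in one stage.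

Now the electrons. We look at the frontier orbitals of the two partners: the gap from the HOMO of partner A to the LUMO of partner B at B3LYP-D3(BJ)/def2-SVP, 5.8 eV, is larger than the gap from the HOMO of partner B to the LUMO of partner A at B3LYP-D3(BJ)/def2-SVP, 5.2 eV. Then we look at the charge itself: partner A has given up 0.13 e of charge at the transition state, and partner B has taken up 0.13 e of charge at the transition state.

We come to the energies. What follows is enthalpy at ωB97X-D/def2-TZVP on geometries from B3LYP-D3(BJ)/def2-SVP in the gas phase, with each barrier counted from the separated molecules, wherever nothing else is named. For the climb, the calculation gives a 23.4 kcal/mol barrier at ωB97X-D/def2-TZVP//B3LYP-D3(BJ)/def2-SVP in the gas phase, in enthalpy, above the separated molecules. The ring product closes the step with a -25.2 kcal/mol reaction energy at ωB97X-D/def2-TZVP//B3LYP-D3(BJ)/def2-SVP in the gas phase, in enthalpy, between the separate, relaxed molecules of the two sides.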